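Look with me at the groups around the reacting atoms in this drawing: `c1(/C=C/c2c(cccc2)C)cc(C(=O)NC)c[n:8]c1.C[CH2:4][Br:2]>>c1(c[n+:8]([CH2:4]C)cc(c1)/C=C/c1ccccc1C)C(NC)=O.[Br-:2]`. What sits next to the nitrogen? On the substrate, N8 has a ring carbon on each side, and neither of those two carbons carries a substituent. The amide group and the styryl arm sit on other ring carbons. And on the bromoethane? There, C4 is a methylene carbon carrying a methyl group and Br2. Which bonds have to change? N8-C4 forms and C4-Br2 breaks.

In kind, the step is a halide displacement at carbon by a pyridine-type ring nitrogen.

What would you expect from these structures alone? The forecaster reasoned that two neutral molecules would become a separated ion pair, with only their mutual attraction and the polarisability of the substrate to stabilise the growing charges. The forecaster expected the amide group to weaken the nucleophile. It reasoned that the methyl group on C4 would raise the barrier, and it expected bromide to be a fairly good leaving group. The forecaster pictured a late transition state, and it expected C4-Br2 to be stretched well beyond its normal length and N8-C4 to be fairly short.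

Now to the transition state: what do you find there? The optimised structure shows an N8-C4 length of 1.95 Å and C4-Br2 at 2.57 Å at the transition state. For comparison, you have C4-Br2 at 1.96 Å at the reactant end and N8-C4 at 1.49 Å at the product end of the path. On the forming bond, the blind forecast of 2.00 Å for N8-C4 at the saddle proved 0.05 Å too long. The guess of 2.50 Å for C4-Br2 came out 0.07 Å too short.

How far has each bond changed? GFN2-xTB gave both the charges and the Wiberg bond orders. The saddle point carries an N8-C4 bond order of 0.37 in the transition state and a C4-Br2 bond order of 0.49. The three reacting atoms are arranged with an angle N8-C4-Br2 of 159° at the transition state. Which molecule gives electrons? The substrate has given up charge at the saddle point, and the bromoethane has taken up charge at the saddle point.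

Finally, how high does the barrier lie? Both geometries and energies were taken from a neural network potential named OrbMol v2. Gas-phase electronic energy is meant, measured from the separate molecules, unless said otherwise. The calculation arrives at a 28.8 kcal/mol barrier. The blind forecast of 23.0 kcal/mol for the barrier lay 5.8 kcal/mol too low. One initial conformer underlies the barrier. The potential was built to copy ωB97M-V/def2-TZVPD.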